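The reactant `CC#CCCCC` is a seven-carbon chain with an internal triple bond; with labels it reads `C[C:5]#[C:6][CH2:9][CH2:7][CH2:3]C`. C5 and C6 are the two alkyne carbons, and C5 carries a methyl group. C6 is bonded to the methylene carbon C9, C9 to the methylene carbon C7, and C7 to C3, which bears a methyl group and the hydrogen H3. The atoms C3, H3, C5, C6, C9 and C7 can therefore be joined into a ring of six atoms. Within that ring C5-H3 forms, C3-H3 breaks and C7-C9 breaks. As drawn, C3-C7 rises to a double bond, C9-C6 rises to a double bond, and the triple bond C6-C5 drops to a double bond. The chain thus falls into two fragments, `C=CC` and `C=C=CC`.

From the structures alone, a forecaster expected a cyclic shift of bonds with no charge and no radical centre, so the path should run through a single transition state. The forecaster reasoned that the methyl group on C3 makes H3 a secondary hydrogen, which should weaken its bond to carbon and ease the climb. It reasoned that the alkyne would be a reluctant acceptor of hydrogen, so the barrier should sit high. The forecaster pictured H3 roughly midway between its two carbons at the saddle point, with the carbon-carbon bond expected to be only stretched there and to part afterwards. The forecaster judged that the cost of cleaving a carbon-carbon bond and building an allene should place the transition state in the middle of the bond changes.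

Two conventions are needed to follow the path. On energies, what follows is electronic energy at B3LYP-D3(BJ)/def2-SVP in the gas phase wherever nothing else is named, with each barrier counted from the minimum at the reactant end of the path. On bonding, by bond order is meant the Wiberg bond order in the IAO basis, by charge the IAO charge.

The place to look at the start of the stretch is the distance from H3 to C5, and beside it the bond of H3 to C3 and the link between the two methylene carbons. According to the calculation, 2% into the stretch of the path in which the bonds change, the electronic energy at B3LYP-D3(BJ)/def2-SVP in the gas phase stands at 23.4 kcal/mol above the minimum at the reactant end of the path; C5-H3 is 1.89 Å long (bond order 0.05), C3-H3 is 1.10 Å long (0.90), C7-C9 is 1.70 Å long (0.92).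

The next question is how high the path goes. At its top the calculation gives a barrier of 56.0 kcal/mol in electronic energy above the minimum at the reactant end of the path at B3LYP-D3(BJ)/def2-SVP in the gas phase. A single-point energy on the same geometry gives a barrier of 63.0 kcal/mol in electronic energy above the minimum at the reactant end of the path at ωB97M-V/def2-TZVP//B3LYP-D3(BJ)/def2-SVP in the gas phase. On the height, the blind forecast of 54.0 kcal/mol for the barrier in electronic energy above the minimum at the reactant end of the path at B3LYP-D3(BJ)/def2-SVP in the gas phase came out 2.0 kcal/mol too low, which counts as a hit.

Where does the top lie within the bond changes? In the calculation, the transition state lies at 43% of the stretch of the path in which the bonds change. On its position, the blind forecast that the transition state would be central holds: judged by how far the bond changes have come, the transition state is central.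

Beyond the top, the same three contacts deserve a second look: whether H3 now belongs to C5 or to C3, and how the link between the two methylene carbons stands. The calculation shows that 50% into the stretch of the path in which the bonds change, the electronic energy at B3LYP-D3(BJ)/def2-SVP in the gas phase stands at 54.8 kcal/mol above the minimum at the reactant end of the path; C5-H3 is 1.18 Å long (bond order 0.67), C3-H3 is 1.62 Å long (0.23), C7-C9 is 2.17 Å long (0.34).

How is the path shaped between its two ends? On that count, the blind forecast that the path would run in one stage holds: the path runs in one stage.

What remains is the sequence of hydrogen transfer and carbon-carbon cleavage. For the hydrogen, the calculation finds that C5-H3 is half changed at 41% of the stretch of the path in which the bonds change. For the carbon skeleton, C7-C9 is half changed at 42% of that stretch. On the sequence, the blind forecast that C5-H3 would change before C7-C9 along the path stays open: the calculation does not settle it.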